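Start with what sits at the reacting atoms, as drawn: `[CH2:7]=[NH+:3][CH2-:9].COC(C[C:2]#[CH:5])OC>>COC(C[C:2]1=[CH:5][CH2:7][NH:3][CH2:9]1)OC`. The step drawn here, read from left to right, is a 1,3-dipolar cycloaddition of an azomethine ylide to an alkyne. On the left stands the ylide, three heavy atoms in a row: C7 is a methylene end double-bonded to N3, and C9 is a methylene end single-bonded to N3. N3 carries one hydrogen and the formal positive charge, C9 the formal negative charge. Its partner is a terminal alkyne: C5 carries one hydrogen, and C2 carries a methylene group that leads on to a carbon bearing two methoxy groups, a dimethyl acetal. On the right stands one neutral molecule, a five-membered ring of C2, C5, C7, N3 and C9, with the acetal side chain on C2. Two bonds are new: C7-C5 and C9-C2. C7-N3 drops to a single bond. C5-C2, a triple bond on the left, is a double bond in the ring. No bond breaks outright as drawn. N3 is a neutral amine nitrogen in the product, with both formal charges gone. A reaction energy is the difference between the separate, relaxed molecules of the two sides; all energies are electronic energies in the gas phase; both levels are run on one set of geometries, from B3LYP-D3(BJ)/def2-SVP. The reaction energy of this step is -83.2 kcal/mol at M06-2X/def2-TZVP, -87.4 kcal/mol at ωB97M-V/def2-TZVP: the reaction energy shifts by -4.2 kcal/mol. Within the class, over 482 counted steps, the median shift is -5.5 kcal/mol, with eight of ten between -6.7 kcal/mol and -4.3 kcal/mol; this step is among those counted and lies over that span. For a further step in this class, take 5.5 kcal/mol off its reaction energy at M06-2X/def2-TZVP to estimate the one at ωB97M-V/def2-TZVP, allowing 1.2 kcal/mol, as far as that span reaches from the median; the margin tells how well the one level can stand in for the other in this class, not how accurate either is. Applied to this step, the rule turns -83.2 kcal/mol into -88.7 kcal/mol (less 5.5 kcal/mol); the value computed at ωB97M-V/def2-TZVP is -87.4 kcal/mol; the difference, 1.3 kcal/mol, is outside the margin.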